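As a synthetic chemist I start with what has to be made and broken, and the drawn reaction, `CO[C@:9]([O-:2])([CH2:4]C#N)[C:5](C)=[O:1]>>CO[C:9](=[O:2])[C@:5](C)([CH2:4]C#N)[O-:1]`, tells me that: C4-C5 forms and C9-C4 breaks. The methylene carbon C4, which carries the cyano group, leaves C9 and ends up on C5. On the left, C9 holds the methoxy group and the negatively charged O2, and C5 is a ketone carbon with a methyl group and O1. On the right, the formal charge sits on O1. O2-C9 rises to a double bond, and C5-O1 drops to a single bond.

The step drawn here, read from left to right, is a 1,2-shift of a carbon group in the alkoxide adduct of an aliphatic 1,2-diketone, the migration step of the benzilic ester rearrangement.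

Before I plan around this step, I want three things settled. How high is the barrier? From which starting point is it counted? What do other levels of theory give for the same saddle point?

Energies are given in electronic energy at ωB97M-V/def2-TZVP//B3LYP-D3(BJ)/ma-def2-SVP (with p functions on hydrogen) in a conductor-like polarizable continuum model of water, unless something else is named, and a barrier is counted from the reactant at its lowest located minimum; the geometries were optimised in that medium too.

On that convention, the migration of C4 faces a barrier in electronic energy above the reactant at its lowest located minimum at ωB97M-V/def2-TZVP//B3LYP-D3(BJ)/ma-def2-SVP (with p functions on hydrogen) in a conductor-like polarizable continuum model of water that comes to 15.0 kcal/mol.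

Now the starting point. The minimum at the reactant end of the path is a starting point of its own. The same saddle point carries a barrier in electronic energy above the minimum at the reactant end of the path at ωB97M-V/def2-TZVP//B3LYP-D3(BJ)/ma-def2-SVP (with p functions on hydrogen) in a conductor-like polarizable continuum model of water that comes to 14.5 kcal/mol.

Next comes the level of theory. Keeping the structures of the saddle point and of the minima on both sides as B3LYP-D3(BJ)/ma-def2-SVP (with p functions on hydrogen) gave them, the barrier in electronic energy above the reactant at its lowest located minimum in a conductor-like polarizable continuum model of water is 11.0 kcal/mol at B3LYP-D3(BJ)/ma-def2-SVP (with p functions on hydrogen), 11.5 kcal/mol at PBE0-D3(BJ)/def2-TZVP, 13.7 kcal/mol at ωB97X-D/def2-TZVP and 15.0 kcal/mol at ωB97M-V/def2-TZVP.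

Where does the step lead? It leads to `CO[C:9](=[O:2])[C@@:5](C)([O-:1])[CH2:4]C#N`, in which C5 carries the methyl group, the methylene carbon C4, the charged O1 and the ester carbon C9.

The step has a reaction energy of -6.0 kcal/mol in electronic energy between the minima at the two ends of the path at ωB97M-V/def2-TZVP//B3LYP-D3(BJ)/ma-def2-SVP (with p functions on hydrogen) in a conductor-like polarizable continuum model of water.

The calculation also gives a reaction energy of -6.6 kcal/mol in electronic energy between the minima at the two ends of the path at B3LYP-D3(BJ)/ma-def2-SVP (with p functions on hydrogen) in a conductor-like polarizable continuum model of water.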